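At the reacting atoms of `N#Cc1cccc([C@@H:8]([CH3:6])[O:9][CH:5]=[O:3])c1>>N#Cc1cccc([CH:8]=[CH2:6])c1.[O:9]=[CH:5][OH:3]`, C8 bears a benzene ring, the methyl carbon C6, the ester oxygen O9 and one hydrogen, and the ring carries a cyano group meta to C8. As drawn, from left to right, this step is an ester pyrolysis (syn elimination of an acid from a carboxylic or carbonic ester). The reactant `[CH3:6][C@@H:8]([O:9][CH:5]=[O:3])c1cccc(C#N)c1` is a formate ester in which O9 joins C8 to the formyl carbon C5, and C5 bears one hydrogen and the carbonyl oxygen O3. C8 is a stereocentre in this ester. One product, `[CH2:6]=[CH:8]c1cccc(C#N)c1`, is a styrene with the cyano group on its ring, and the other, `[O:9]=[CH:5][OH:3]`, is formic acid. H6 passes from C6 to O3: H6-O3 is new on the product side, and H6-C6 is gone. C8-O9 is gone as well, and the two products stand apart. In the styrene, C6-C8 rises to a double bond, with C6 as the methylene end of the vinyl group and C8 as a stereocentre no longer. In the acid, O9-C5 rises to a double bond and C5-O3 drops to a single bond, which makes O9 the carbonyl oxygen and O3 the oxygen of the hydroxyl group. Electronic energies in the gas phase are used throughout; by reaction energy is meant the difference between the separate, relaxed molecules of the two sides; one set of geometries, optimised at B3LYP-D3(BJ)/def2-SVP, serves both levels. This step's reaction energy is 19.2 kcal/mol at B3LYP-D3(BJ)/def2-SVP and 18.2 kcal/mol at ωB97M-V/def2-TZVP: a shift of -1.0 kcal/mol. Within the class, over 220 counted steps, the shift has its median at -2.0 kcal/mol; -3.3 kcal/mol to -0.9 kcal/mol holds eight of ten; this step, one of those counted, lies inside that span. Given a further step of the class, the estimate of the reaction energy at ωB97M-V/def2-TZVP is the value at B3LYP-D3(BJ)/def2-SVP less 2.0 kcal/mol, allowing 1.3 kcal/mol, as far as that span reaches from the median; what the margin covers is the shift's spread among the counted steps, not the error of either level. Applied to this step, the rule turns 19.2 kcal/mol into 17.2 kcal/mol (less 2.0 kcal/mol); the value computed at ωB97M-V/def2-TZVP is 18.2 kcal/mol; the two values lie 1.0 kcal/mol apart, inside the margin.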